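As drawn in `CC(C)[C:2]#[N+:6][O-:7].COC[CH:9]=[CH2:8]>>COC[C@H:9]1[O:7][N:6]=[C:2](C(C)C)[CH2:8]1`, an isopropyl group sits on C2, the carbon end of the three-atom chain C2, N6, O7, where N6 carries the formal positive charge and O7 the formal negative charge. On the alkene, C9 bears one hydrogen and a methoxymethyl group, and C8 is a methylene end. The step drawn here, read from left to right, is a 1,3-dipolar cycloaddition of a nitrile oxide to an alkene. The two reactants are the nitrile oxide `CC(C)[C:2]#[N+:6][O-:7]` and allyl methyl ether `[CH2:8]=[CH:9]COC`. The product `COC[C@@H:9]1[CH2:8][C:2](C(C)C)=[N:6][O:7]1` is a neutral molecule with one five-membered ring, in which oxygen and nitrogen are direct neighbours. Its ring runs C9, O7, N6, C2, C8 and back to C9. Two bonds form: C2-C8 joins the carbon end of the nitrile oxide to the methylene end of the alkene, and O7-C9 joins the oxygen end to the alkene carbon that bears the methoxymethyl group. C8-C9 drops to a single bond, and C2-N6, drawn triple in the reactant, stands as a double bond in the product. In the product, C9 is a stereocentre carrying hydrogen, the methoxymethyl group, O7 and C8, and the drawing gives it one defined configuration. Electronic energies in the gas phase are used throughout; the two levels differ in how the energy is computed, not in the structures: the geometries are those of B3LYP-D3(BJ)/def2-SVP; reaction energies are differences between the separate, relaxed molecules of the two sides. For this step the calculation gives a reaction energy of -45.9 kcal/mol at B3LYP-D3(BJ)/def2-SVP and of -51.7 kcal/mol at ωB97M-V/def2-TZVP, a shift of -5.8 kcal/mol. Over 1,539 counted steps of this class, the median shift is -7.2 kcal/mol and eight of ten fall between -9.6 kcal/mol and -5.8 kcal/mol; this step is among those counted and lies at the upper end of that span. Given a further step of the class, the estimate of the reaction energy at ωB97M-V/def2-TZVP is the value at B3LYP-D3(BJ)/def2-SVP less 7.2 kcal/mol, allowing 2.4 kcal/mol, as far as that span reaches from the median; the margin is on the shift between the two levels alone, not on how accurate either level is. On this step: -45.9 kcal/mol less 7.2 kcal/mol gives -53.1 kcal/mol; at ωB97M-V/def2-TZVP the calculation gives -51.7 kcal/mol; the difference, 1.4 kcal/mol, is inside the margin.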